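How does this bicyclic molecule with its fluorophenyl group give up a two-carbon bridge, and how do the two bonds involved behave on the way?

Good question, and the place to begin is the drawing itself, so take the reactant atom by atom: `Fc1ccccc1[C:8]1=[CH:2][C@@H:7]2[CH:6]=[CH:10][C@H:3]1[CH2:9][CH2:4]2`. Three bridges of two carbons each join the bridgeheads C3 and C7. One bridge is C8 and C2, with a double bond between them. C8 carries the fluorophenyl group and stands next to C3, while C2 bears a hydrogen and stands next to C7. The second bridge is C10 and C6, again with a double bond between them, C10 on C3 and C6 on C7; it carries hydrogens alone. The third bridge is saturated: two methylene carbons, C9 on C3 and C4 on C7. The fluorine sits on the benzene ring, next to the ring carbon joined to C8, and each bridgehead bears one hydrogen.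

Now the whole change as drawn: `Fc1ccccc1[C:8]1=[CH:2][C@@H:7]2[CH:6]=[CH:10][C@H:3]1[CH2:9][CH2:4]2>>Fc1ccccc1-[c:8]1[cH:2][cH:7][cH:6][cH:10][cH:3]1.[CH2:9]=[CH2:4]`. The step drawn here, read from left to right, is a retro-Diels-Alder loss of an alkene from a bicyclooctadiene to an arene.

Read the two sides against each other. C7-C4 breaks and C3-C9 breaks, so the saturated bridge leaves the ring system. C9-C4 rises to a double bond, and the two methylene carbons depart as ethene, `C=C`. The remaining ring carbons, C8, C2, C7, C6, C10 and C3, make up the new benzene ring of `Fc1ccccc1-[c:8]1[cH:2][cH:7][cH:6][cH:10][cH:3]1`, with the fluorophenyl group on C8.

That leaves three things open. How high is the barrier? Where on the path does the transition state lie? And do C7-C4 and C3-C9 change together, or one after the other?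

To answer them we need a common footing. The level is B3LYP-D3(BJ)/def2-SVP in the gas phase and the energies are given in electronic energy, unless something else is named; a barrier is counted from the minimum at the reactant end of the path. The charges are IAO charges and the bond orders are of Wiberg's kind, in the IAO basis.

Begin at the bridgeheads and look at the distances from C7 to C4 and from C3 to C9. 3% into the stretch of the path in which the bonds change, the electronic energy at B3LYP-D3(BJ)/def2-SVP in the gas phase stands at 7.0 kcal/mol above the minimum at the reactant end of the path; C7-C4 is 1.72 Å long (bond order 0.88), C3-C9 is 1.69 Å long (0.90).

Now move on to the top of the climb and take its position on the path. The transition state lies at 44% of the stretch of the path in which the bonds change. Judged by how far the bond changes have come, the transition state is central. The climb to that point comes out as a barrier of 29.3 kcal/mol in electronic energy above the minimum at the reactant end of the path at B3LYP-D3(BJ)/def2-SVP in the gas phase. Beside it stands a barrier of 35.3 kcal/mol in electronic energy above the minimum at the reactant end of the path at ωB97M-V/def2-TZVP//B3LYP-D3(BJ)/def2-SVP in the gas phase.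

Next hold the two breaking bonds side by side on the path. C7-C4 is half changed at 43% of the stretch of the path in which the bonds change, and C3-C9 is half changed at 45% of that stretch. C7-C4 and C3-C9 are about equally far along at the transition state. Along the path C7-C4 and C3-C9 change together, and the path has a single stage.

Last, look at the same two distances on the far side of the transition state. 98% into the stretch of the path in which the bonds change, the electronic energy at B3LYP-D3(BJ)/def2-SVP in the gas phase stands at 8.2 kcal/mol above the minimum at the reactant end of the path; C7-C4 is 2.63 Å long (bond order 0.05), C3-C9 is 2.61 Å long (0.05). The point at 98% of that stretch is not the path's end: its energy stands 14.0 kcal/mol above the minimum at the product end of the path. The step has a reaction energy in electronic energy between the minima at the two ends of the path at B3LYP-D3(BJ)/def2-SVP in the gas phase that comes to -5.8 kcal/mol.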